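The step to read is `CO[C:2]1=[N:7][C@H:9](COC(C)=O)[CH2:4]1>>CO[C:2](/[N:7]=[CH:9]/COC(C)=O)=[CH2:4]`. Begin at the reactant end of the path, with the ring closed and every bond as drawn on the left. The ring has four atoms: C2, N7, C9 and C4. C2 carries the methoxy group and has its double bond to N7. C9 carries one hydrogen and the side chain, a methylene group joined to the acetate ester. C4 is the ring's own methylene group, bonded to both C2 and C9.

As drawn, from left to right, this step is a four-electron ring opening of a 1-azetine.

Now compare the two sides atom by atom, the way you would check a proposed rearrangement. One molecule goes in and one comes out, with the same atoms. On the right there is no ring. The methoxy group is still on C2, the acetate side chain is still on C9, and N7 still links those two carbons. So the one bond that has to go is the ring bond between C4 and C9: C4-C9 breaks. Three other bonds change order. C2-C4 rises to a double bond, which turns C4 into a methylene end. N7-C9 rises to a double bond. C2-N7 drops to a single bond.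

For anyone holding this ring, the questions are plain. How much energy does it take to get over the top? Where on the path does the top lie, measured by how far the bonds have changed? And where does the open chain end up against the ring it came from?

Unless something else is named, an energy here is an electronic energy at B3LYP-D3(BJ)/def2-SVP in the gas phase, and a barrier is counted from the minimum at the reactant end of the path. The bond orders are of Wiberg's kind, in the IAO basis and the charges are IAO charges.

The bond to watch is C4-C9, the one that has to break. Begin the walk with the distance between these two atoms and the bond order there. At 4% of the stretch of the path in which the bonds change the electronic energy at B3LYP-D3(BJ)/def2-SVP in the gas phase is 17.0 kcal/mol above the minimum at the reactant end of the path, with C4-C9 at 1.78 Å (bond order 0.91).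

Now go to the top of the pass and look at the same pair of atoms. The transition state lies at 40% of the stretch of the path in which the bonds change. At 40% of the stretch of the path in which the bonds change the electronic energy at B3LYP-D3(BJ)/def2-SVP in the gas phase is 35.7 kcal/mol above the minimum at the reactant end of the path, with C4-C9 at 2.17 Å (bond order 0.55).

That summit is the price of the step: the calculation has a barrier of 35.7 kcal/mol in electronic energy above the minimum at the reactant end of the path at B3LYP-D3(BJ)/def2-SVP in the gas phase, and beside it stands a barrier of 39.2 kcal/mol in electronic energy above the minimum at the reactant end of the path at ωB97M-V/def2-TZVP//B3LYP-D3(BJ)/def2-SVP in the gas phase.

Where does the breaking bond reach the middle of its change? C4-C9 reaches half of its change at 41% of the stretch of the path in which the bonds change. Judged by how far the bond changes have come, the transition state is central. And how many stages does the path go through? Along the path the bonds change in one stage.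

Then look once more at the gap between C4 and C9, on the other side of the top. At 74% of the stretch of the path in which the bonds change the electronic energy at B3LYP-D3(BJ)/def2-SVP in the gas phase is 24.2 kcal/mol above the minimum at the reactant end of the path, with C4-C9 at 2.48 Å (bond order 0.18). The point at 74% of that stretch is not the path's end: its energy stands 18.0 kcal/mol above the minimum at the product end of the path. The step carries a reaction energy of 6.2 kcal/mol in electronic energy between the minima at the two ends of the path at B3LYP-D3(BJ)/def2-SVP in the gas phase.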